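Exam question: where on its path does the saddle point of the step `COC(=O)C[N+:9](=[CH2:2])[O-:7].CO[C:8]#[CH:3]>>COC(=O)C[N:9]1[CH2:2][C:8](OC)=[CH:3][O:7]1` lie, and where does that place it among the steps of its class?

Answer: start with the groups at the reacting atoms as drawn. C2 is a methylene end with two hydrogens, doubly bonded to N9. N9 carries the formal positive charge and, beside C2 and O7, bears a methylene group that leads on to a methyl ester group, which puts the ester carbonyl carbon two bonds away from N9. O7 is bonded to N9 alone and carries the formal negative charge. In the other molecule, C8 and C3 are joined by a triple bond. C8 bears a methoxy group through its oxygen, and C3 bears one hydrogen.

The step drawn here, read from left to right, is a 1,3-dipolar cycloaddition of a nitrone to an alkyne.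

Setting the two sides of the drawing against each other gives the bond changes. C2-C8 forms, a new bond between the methylene end and the alkyne carbon that bears the methoxy group. O7-C3 forms, a new bond between the oxygen and the alkyne carbon that bears the hydrogen. C2-N9 drops to a single bond, and C8-C3 drops to a double bond. N9-O7 is drawn as a single bond on both sides, while the formal charges on N9 and O7 are gone in the product.

The drawn product holds a ring of five atoms with one carbon-carbon double bond inside it. Going round it from N9, one meets C2, C8, C3 and O7, and O7 closes back onto N9. The substituents stay where they stood: the methoxy group on C8, the hydrogen on C3, the two hydrogens on C2, and the methylene group with its ester on N9. None of the bonds of the ester group stands among those that change. At the saddle point, the reacting atoms form a ring of five atoms.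

A bond's progress is the share made of its change in Wiberg bond order from end to end of the path; the energies, electronic, in the gas phase, at B3LYP-D3(BJ)/def2-SVP, count from the complex of the two partners. This step's barrier is 15.3 kcal/mol and its reaction energy -48.5 kcal/mol. The saddle point in numbers: C2-C8 2.15 Å (bond order 0.33) and O7-C3 2.26 Å (bond order 0.27). There the two forming bonds have come 29% of their way on the mean; in its class, 223 steps computed alike, the median is 31% and eight of ten lie between 28% and 33%: this step lies at the lower edge of that span, within a point of its end. Of these steps the half with a reaction energy of -43.3 kcal/mol or under has its saddle points at a median of 29%, the other half at 32%: in this class the bonds have come less far at the saddle points of the more downhill steps; this step is of the more downhill half. Its class beside two others computed alike, in the order of their median reaction energies; each gives that median and the median of how far the bonds have come at the saddle points: this step's class, 223 steps: -43.3 kcal/mol, 31%; a hetero-Diels-Alder reaction of a diene with a heterodienophile, 614 steps: -15.4 kcal/mol, 43%; a loss of dihydrogen from a cyclohexa-1,4-diene to an arene, 45 steps: -3.4 kcal/mol, 47%. Eight of ten or more of the steps of this step's class keep within 3 points of its median; allow for as much on a next step of the class; less far the more downhill that next step is.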